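`COC(=O)[C@@H]1C[C@H:9]2[N:6]=[N:2][C@:1]1(C)[N:4]=[N:7]2>>COC(=O)[C@@H]1C[CH:9]=[N:6][N:2]=[C:1]1C.[N:7]#[N:4]`

`CO[C@H]1C[C@@H:9]2[N:6]=[N:2][C@@:1]1(C)[N:4]=[N:7]2>>CO[C@H]1C[CH:9]=[N:6][N:2]=[C:1]1C.[N:7]#[N:4]`

The two reactions shown share their class: either one, taken from left to right as drawn, is a retro-Diels-Alder loss of dinitrogen from the bridged adduct of an azine and an alkene or allene.

The single change between the two structures: where the methoxycarbonyl member carries a methoxycarbonyl group, the methoxy member carries a methoxy group. The left-hand side of each reaction is one bridged bicycle with bridgeheads C1 and C9. Three two-atom bridges join them: N2 and N6, N4 and N7, and a pair of ring carbons. C1 bears a methyl group and C9 a hydrogen. N6-N2 and N4-N7 are double bonds on this side.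

The right-hand side of each reaction is two molecules: a six-membered ring with two neighbouring nitrogen atoms, and dinitrogen. The ring reads C1, N2, N6, C9, the methylene, the carbon bearing the changed group, and back to C1. Gone from this side are C1-N4 and N7-C9. C1-N2 and C9-N6 are double bonds here, N6-N2 is a single bond, and N4-N7 is the triple bond of dinitrogen.

The changed group sits on the ring carbon bonded to C1, on both sides of both reactions. That places it next to C1, with the methylene between its carbon and C9. The methoxycarbonyl group is attached through its carbonyl carbon, the methoxy group through its oxygen.

In the solvent model no structure is relaxed again: reactants and products stand as optimised in the gas phase; lower means further towards the negative; at 1.0 kcal/mol or less apart, two reaction energies are too close to call; for both members the reaction energy is taken between the separate, relaxed molecules of the two sides, right-hand side less left-hand side; the reaction energies compared are electronic ones, from the single level B3LYP-D3(BJ)/def2-SVP. In the gas phase, -33.6 kcal/mol is computed as the reaction energy of the methoxycarbonyl member, -32.6 kcal/mol as that of the methoxy member, 1.0 kcal/mol from each other: no lower member is named. In a conductor-like polarizable continuum model of acetonitrile the reaction energy of the methoxycarbonyl member is -34.0 kcal/mol and that of the methoxy member -32.5 kcal/mol; the two differ by 1.5 kcal/mol, with the methoxycarbonyl member the lower. Run the methoxy member's reaction forwards and the methoxycarbonyl member's backwards, on paper: the energy of that exchange is the methoxy member's reaction energy less the methoxycarbonyl member's. Between the gas phase and the conductor-like model of acetonitrile the shifts in reaction energy are -0.4 kcal/mol for the methoxycarbonyl member, +0.1 kcal/mol for the methoxy member: the difference goes from +1.0 kcal/mol to +1.5 kcal/mol, a change of 0.5 kcal/mol. In this class, where 416 pairs of 385 reactions are counted, this change of medium shifts a reaction energy by 2.4 kcal/mol and the difference within a pair by 0.3 kcal/mol, median sizes; in eight pairs out of ten the difference changes by at most 0.7 kcal/mol; a lower member is named in the gas phase in 191 pairs; in the conductor-like model of acetonitrile that member stays lower in 157, gives way in none, and the call is too close in 34; the pairs counted for the class include this pair. If a pair is a new one of this class, take the difference as it stands in the gas phase and use that value in the conductor-like model of acetonitrile: eight pairs out of ten stay within 0.7 kcal/mol; the lower member stays the lower in 157 of 191 pairs that can be ranked; single reaction energies are shifted at least twice as much, 2.4 kcal/mol against 0.3 kcal/mol in the median; the accuracy of the continuum model is not what these counts test. For this pair the rule is off by 0.5 kcal/mol, a miss within the 0.7 kcal/mol that covers eight pairs in ten; the call is too close in the gas phase; in the conductor-like model of acetonitrile the lower reaction energy belongs to the methoxycarbonyl member.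

How often such an estimate holds was counted on some computed cases of the class; for further cases it may hold less often.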